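Look at the two molecules as drawn before you think about any energy. One partner is `[O:9]=[CH:5]O`. Its carbon C5 carries one hydrogen, a hydroxyl group, and the doubly bonded oxygen O9. The other partner is `[H]/[N:3]=[N:8]\[H]`: two nitrogens, N3 and N8, joined by a double bond, each holding one hydrogen, H3 on N3 and H8 on N8. The products are `OCO` and `N#N`.

Which bonds must change? C5-H8 forms and O9-H3 forms. N8-H8 breaks and N3-H3 breaks. The carbon-oxygen double bond drops to a single bond, and the two nitrogens end up triply bonded. Count the reacting atoms round: two nitrogens, two hydrogens, one carbon, one oxygen. They make a ring of six atoms at the transition state.

What would you guess from the structures alone? A forecaster who saw no numbers reasoned that a cyclic arrangement of this kind should pass through a single transition state in one continuous event. The forecaster argued that the carbonyl group is polar, so the two hydrogen transfers might run unevenly. It reasoned that the hydrogen going to oxygen would behave like a proton, and that the hydrogen going to carbon would behave like a hydride. On those lines the forecaster expected N3-H3 to change before N8-H8. The forecaster thought that the hydroxyl group on C5 would make the carbon a poorer taker of hydride, and that the same group would make O9 more basic. The forecaster held that the driving force of releasing dinitrogen should keep the transition state from being late, and it guessed a central one. For the barrier, the forecaster expected a value typical of cyclic double hydrogen transfers onto unsaturated bonds.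

Now walk the path. Two conventions come ahead of the numbers. For the energies, unless something else is named, an energy here is an electronic energy at B3LYP-D3(BJ)/def2-SVP in the gas phase, and a barrier is counted from the complex of the two partners. For the bonds, the bond orders are of Wiberg's kind, in the IAO basis.

Where is the top of the climb, and where do the four bonds to hydrogen stand there? Look at both hydrogens, each between its nitrogen and its new partner: 48% into the stretch of the path in which the bonds change, the electronic energy at B3LYP-D3(BJ)/def2-SVP in the gas phase stands at 11.4 kcal/mol above the complex of the two partners; C5-H8 is 1.52 Å long (bond order 0.29), O9-H3 is 1.33 Å long (0.31), N8-H8 is 1.21 Å long (0.61), N3-H3 is 1.18 Å long (0.58). As for the saddle point, the transition state lies at 48% of the stretch of the path in which the bonds change. On its position: the blind forecast that the transition state would be central does not hold: judged by how far the bond changes have come, the transition state is early.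

How high is it, then? The calculation gives an 11.4 kcal/mol barrier in electronic energy above the complex of the two partners at B3LYP-D3(BJ)/def2-SVP in the gas phase. With the second functional on the same geometry it gives an 18.9 kcal/mol barrier in electronic energy above the complex of the two partners at ωB97M-V/def2-TZVP//B3LYP-D3(BJ)/def2-SVP in the gas phase. On the height: the blind forecast of 28.0 kcal/mol for the barrier in electronic energy above the complex of the two partners at B3LYP-D3(BJ)/def2-SVP in the gas phase came out 16.6 kcal/mol too high.

Does one hydrogen run off while the other waits? Within the pair of nitrogen-hydrogen bonds, the calculation finds that at the transition state, N3-H3 and N8-H8 are about equally far along. On the sequence: the blind forecast that N3-H3 would change before N8-H8 along the path does not hold: along the path N3-H3 and N8-H8 change together. For the two new bonds, along the path O9-H3 and C5-H8 change together.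

Next, go to the product end and look at what remains between the nitrogens and their former hydrogens: 98% into the stretch of the path in which the bonds change, the electronic energy at B3LYP-D3(BJ)/def2-SVP in the gas phase stands at -34.4 kcal/mol above the complex of the two partners; C5-H8 is 1.10 Å long (bond order 0.89), O9-H3 is 0.97 Å long (0.80), N8-H8 is 1.92 Å long (0.04), N3-H3 is 1.83 Å long (0.07).

One question is left: how many stages does the path have? On that: the blind forecast that the path would run in one stage holds: along the path the bonds change in one stage.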